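`CC[C:7]1=[CH:6][CH:8]=[CH:9]C1.O=C[C:5](F)=[CH2:3]`

The ring to keep in view is C7, C6, C8, C9, C3, C5: six reacting atoms closed into a ring at the saddle point, which is exo with the aldehyde's carbonyl group s-cis to the reacting double bond beside it. The diene is `CC[C:7]1=[CH:6][CH:8]=[CH:9]C1`, an ethyl-bearing cyclopentadiene with the ethyl group on C7. Its partner is `O=C[C:5](F)=[CH2:3]`, where C5 carries both the fluorine and the aldehyde group and C3 is a plain methylene end. Reading the drawn structures: C7-C5 forms and C9-C3 forms. C7-C6 drops to a single bond, C8-C9 drops to a single bond and C5-C3 drops to a single bond, while C6-C8 rises to a double bond. The product is the bicycle `CC[C@@:7]12[CH:6]=[CH:8][C@@H:9](C1)[CH2:3][C@@:5]2(F)C=O`, with C7 and C5 as neighbouring carbons that bear no hydrogen.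

The saddle point and the minima on both sides were optimised at B3LYP-D3(BJ)/def2-SVP in the gas phase. Every other level here is a single point on those geometries. Note for later, energies are given in electronic energy at B3LYP-D3(BJ)/def2-SVP in the gas phase, unless something else is named, and a barrier is counted from the separated molecules.

Questions to myself. How does the barrier of this step differ when the level is swapped? Which way does each swap go, and by how much?

Shifts, taken by name of level. To start the round, in electronic energy in the gas phase, the change from B3LYP-D3(BJ)/def2-SVP to B3LYP-D3(BJ)/def2-TZVP//B3LYP-D3(BJ)/def2-SVP raises the barrier, counted from the separated molecules, by 4.1 kcal/mol. For the next name, in electronic energy in the gas phase, the change from B3LYP-D3(BJ)/def2-SVP to PBE0-D3(BJ)/def2-SVP//B3LYP-D3(BJ)/def2-SVP lowers the barrier, counted from the separated molecules, by 1.9 kcal/mol. For its neighbour by name, in electronic energy in the gas phase, the change from B3LYP-D3(BJ)/def2-SVP to PBE0-D3(BJ)/def2-TZVP//B3LYP-D3(BJ)/def2-SVP raises the barrier, counted from the separated molecules, by 1.3 kcal/mol. Next, in electronic energy in the gas phase, the change from B3LYP-D3(BJ)/def2-SVP to M06-2X/6-31G(d)//B3LYP-D3(BJ)/def2-SVP raises the barrier, counted from the separated molecules, by 3.6 kcal/mol. To finish the round, in electronic energy in the gas phase, the change from B3LYP-D3(BJ)/def2-SVP to ωB97X-D/def2-SVP//B3LYP-D3(BJ)/def2-SVP raises the barrier, counted from the separated molecules, by 4.8 kcal/mol.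

Now the barriers themselves, same order. The geometry's own level has a barrier of 3.1 kcal/mol in electronic energy above the separated molecules at B3LYP-D3(BJ)/def2-SVP in the gas phase. The single point next to it yields a barrier of 7.2 kcal/mol in electronic energy above the separated molecules at B3LYP-D3(BJ)/def2-TZVP//B3LYP-D3(BJ)/def2-SVP in the gas phase. Then comes a barrier of 1.2 kcal/mol in electronic energy above the separated molecules at PBE0-D3(BJ)/def2-SVP//B3LYP-D3(BJ)/def2-SVP in the gas phase. Its partner is a barrier of 4.4 kcal/mol in electronic energy above the separated molecules at PBE0-D3(BJ)/def2-TZVP//B3LYP-D3(BJ)/def2-SVP in the gas phase. After that I have a barrier of 6.7 kcal/mol in electronic energy above the separated molecules at M06-2X/6-31G(d)//B3LYP-D3(BJ)/def2-SVP in the gas phase. The remaining entry is a barrier of 7.9 kcal/mol in electronic energy above the separated molecules at ωB97X-D/def2-SVP//B3LYP-D3(BJ)/def2-SVP in the gas phase.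

Reaction energies, kept apart from the barriers. What does forming the bicycle from the two molecules come to at each level? The calculation finds a reaction energy of -28.9 kcal/mol in electronic energy between the separate, relaxed molecules of the two sides at B3LYP-D3(BJ)/def2-SVP in the gas phase. Beside it stands a reaction energy of -21.4 kcal/mol in electronic energy between the separate, relaxed molecules of the two sides at B3LYP-D3(BJ)/def2-TZVP//B3LYP-D3(BJ)/def2-SVP in the gas phase. The next pair starts with a reaction energy of -38.2 kcal/mol in electronic energy between the separate, relaxed molecules of the two sides at PBE0-D3(BJ)/def2-SVP//B3LYP-D3(BJ)/def2-SVP in the gas phase. Its second member is a reaction energy of -32.1 kcal/mol in electronic energy between the separate, relaxed molecules of the two sides at PBE0-D3(BJ)/def2-TZVP//B3LYP-D3(BJ)/def2-SVP in the gas phase. Then there is a reaction energy of -35.5 kcal/mol in electronic energy between the separate, relaxed molecules of the two sides at M06-2X/6-31G(d)//B3LYP-D3(BJ)/def2-SVP in the gas phase. The list closes with a reaction energy of -35.6 kcal/mol in electronic energy between the separate, relaxed molecules of the two sides at ωB97X-D/def2-SVP//B3LYP-D3(BJ)/def2-SVP in the gas phase.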